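I start with what is drawn. The reactant is `C1COC(/[CH:8]=[CH:2]/[CH:1]=[CH:3]\[CH:5]=[CH2:6])O1`. Six labelled carbons make an open chain: C8, C2, C1, C3, C5, C6. C8 carries a five-membered ring with two oxygens, attached through the carbon between them. C6 is a plain methylene end with nothing but hydrogens. The product is `C1COC([C@H:8]2[CH2:6][CH:5]=[CH:3][CH:1]=[CH:2]2)O1`. There the chain has become a six-membered carbon ring, and the oxygen ring still hangs on C8.

Now the bonds. C6-C8 forms, and it is the only new bond. C6-C5 drops to a single bond. C3-C1 drops to a single bond. C2-C8 drops to a single bond. C5-C3 rises to a double bond. C1-C2 rises to a double bond. C8 ends up as a saturated stereocentre and C6 as a saturated ring methylene.

What would one expect from the drawing alone? The forecaster reasoned that the middle double bond already turns the two chain ends toward each other, so that no isomerisation should be needed. The forecaster judged that the oxygen ring on C8 is not conjugated with the chain, and it reasoned that the barrier should stay close to that of an unsubstituted chain of the same geometry. It thought that coiling the chain into a ring would cost conjugation ahead of the new bond, so the climb was expected to be costly. The forecaster pictured the new bond at the top roughly midway between a nonbonded contact and a full bond, so the transition state was expected to be central. It expected a single event with one smooth descent, so the path should run in one stage.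

Now I walk the path. I need conventions: unless something else is named, an energy here is an electronic energy at B3LYP-D3(BJ)/def2-SVP in the gas phase, and a barrier is counted from the minimum at the reactant end of the path. Also, by bond order is meant the Wiberg bond order in the IAO basis.

I watch the two chain ends, C6 and C8. Near the start of the stretch, at 5% of the stretch of the path in which the bonds change the electronic energy at B3LYP-D3(BJ)/def2-SVP in the gas phase is 10.2 kcal/mol above the minimum at the reactant end of the path, with C6-C8 at 2.68 Å (bond order 0.09).

Where is the top? In the calculation, the transition state comes at 44% of the stretch of the path in which the bonds change. On its position, the blind forecast that the transition state would be central holds: judged by how far the bond changes have come, the transition state is central.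

How high is it? The path's own top gives a barrier in electronic energy above the minimum at the reactant end of the path at B3LYP-D3(BJ)/def2-SVP in the gas phase that comes to 18.6 kcal/mol. A single-point energy on the same geometries yields a barrier in electronic energy above the minimum at the reactant end of the path at ωB97M-V/def2-TZVP//B3LYP-D3(BJ)/def2-SVP in the gas phase that comes to 21.2 kcal/mol. The blind forecast of 29.0 kcal/mol for the barrier in electronic energy above the minimum at the reactant end of the path at B3LYP-D3(BJ)/def2-SVP in the gas phase was 10.4 kcal/mol too high.

Next I look at the product end, again at C6 and C8. There, at 96% of the stretch of the path in which the bonds change the electronic energy at B3LYP-D3(BJ)/def2-SVP in the gas phase is 6.1 kcal/mol below the minimum at the reactant end of the path, with C6-C8 at 1.72 Å (bond order 0.93).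

One question is left: how many stages does the path have? As for the shape of the path, the blind forecast that the path would run in one stage holds: along the path the bonds change in one stage.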